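In this case the forecaster could see the structures, the bonds that change, the level, the medium and the question put to it; it could see no number of the calculation, neither a distance nor an energy. What it had in view was the step as drawn: `O=C/[CH:5]=[CH:8]/[CH:7]=[CH:4]/COC[CH:1]=[CH2:6]>>O=C[C@H:5]1[CH2:6][C@@H:1]2COC[C@H:4]2[CH:7]=[CH:8]1`.

The step drawn here, read from left to right, is an intramolecular Diels-Alder reaction.

The four carbons C5, C8, C7 and C4 make up a conjugated chain with an aldehyde group on C5. C1 and C6 are a terminal vinyl group, and a methylene, an oxygen and a second methylene link C4 to C1. Two bonds form, C4-C1 and C5-C6. C4-C1 closes a five-membered ring that holds the oxygen, and C5-C6 closes a six-membered ring of carbons. In that ring C7-C8 rises to a double bond, while C4-C7 and C8-C5 each drop to a single bond, as does C1-C6. The transition state in question is trans, and s-trans at the carbonyl group on C5.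

The forecaster reasoned that the short tether would pin C4 and C1 close together before any bonding. It expected the trans fusion to force a staggered approach. The forecaster concluded that C4-C1 should be the more advanced bond and that C5-C6 should lag at a clearly greater distance. The forecaster judged the extent of bonding and the flattening of the diene to be intermediate, and it concluded that the transition state would be central. For the barrier, the forecaster argued that an unactivated vinyl group and a single aldehyde group would offer limited help. It expected the trans fusion to cost energy as well. The forecaster thought the tether would help, and it thought that freezing the chain would still cost free energy. It guessed a single figure for the barrier from these considerations.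

The optimised saddle point has a single imaginary frequency of 445i cm-1. Of the stretching of the two forming bonds in the imaginary mode, C4-C1 makes up 52%, and of the stretching of the two forming bonds in the imaginary mode, C5-C6 makes up 48%. Along the path the bonds change in one stage.

Its geometry comes next, one forming bond at a time. The optimised structure has a C4-C1 distance of 2.11 Å at the transition state. The forecast of 2.15 Å for C4-C1 came out 0.04 Å too long, which counts as a hit. On the other side of the ring, the structure has a C5-C6 distance of 2.33 Å. The forecast of 2.40 Å for C5-C6 came out 0.07 Å too long, which counts as a hit. The path ends with a C4-C1 distance of 1.53 Å at the product end of the path and a C5-C6 distance of 1.55 Å.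

How far the bonding has gone at the saddle point is a separate question. By bond order is meant the Wiberg bond order in the IAO basis, by charge the IAO charge, at B3LYP-D3(BJ)/def2-SVP. The forming bonds show a C4-C1 bond order of 0.40 at the transition state and a C5-C6 bond order of 0.33. Along the carbon chain the calculation has a C7-C8 bond order of 1.43, a C4-C7 bond order of 1.41 and a C8-C5 bond order of 1.43, and the vinyl group has a C1-C6 bond order of 1.49. C4-C1 stands at 41% of its change in bond order, and C5-C6 stands at 33% of its change in bond order. The two forming bonds have made 37% of their change in bond order on average. On the look of the saddle point as a whole, the blind forecast that the transition state would be central does not hold: the transition state is early.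

The energies remain. What follows is free energy (low modes after Grimme, 1 M) at PBE0-D3(BJ)/def2-TZVP on geometries from B3LYP-D3(BJ)/def2-SVP in the gas phase, with each barrier counted from the reactant at its lowest located minimum, wherever nothing else is named. For the step from end to end, the calculation gives a reaction energy of -26.4 kcal/mol between the reactant and the product, each at its lowest located minimum, in free energy (low modes after Grimme, 1 M) at PBE0-D3(BJ)/def2-TZVP//B3LYP-D3(BJ)/def2-SVP in the gas phase. As for the climb to the saddle point, on the geometries optimised at B3LYP-D3(BJ)/def2-SVP, the saddle point's and those of the minima on both sides, the barrier in free energy (low modes after Grimme, 1 M) above the reactant at its lowest located minimum in the gas phase comes to 25.7 kcal/mol at B3LYP-D3(BJ)/def2-SVP, 25.0 kcal/mol at B3LYP-D3(BJ)/6-31G(d), 28.2 kcal/mol at M06-2X/6-311+G(d,p), 29.3 kcal/mol at M06-2X/def2-TZVP and 24.3 kcal/mol at PBE0-D3(BJ)/def2-TZVP. The blind forecast of 31.0 kcal/mol for the barrier in free energy (low modes after Grimme, 1 M) above the reactant at its lowest located minimum at PBE0-D3(BJ)/def2-TZVP//B3LYP-D3(BJ)/def2-SVP in the gas phase came out 6.7 kcal/mol too high.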